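Looking at `[N-]=[N+]=[N-]` and `CC(C)Br`, the forecaster thought at once of a plain bimolecular displacement at a carbon that carries two methyl groups and a hydrogen. It reasoned that an end nitrogen of the anion would come in opposite the bromine while bromide leaves. The forecaster argued that the two methyl groups should make the approach harder than at a primary carbon, yet should still let it happen. It reasoned that the anion is small and linear and should be a good nucleophile for how weakly basic it is. The forecaster assumed that the aprotic medium would stabilise the anion only so much, and that the loss of freedom on joining two molecules would add to the free energy of activation. From these thoughts it guessed its barrier. For the geometry, the forecaster pictured the bond to bromine stretched by a fixed share of its starting length. It expected the new bond to nitrogen to be clearly longer than in the product, with the secondary carbon pushing the saddle point a little toward the product side. The forecaster judged that a good leaving group set against a good nucleophile should leave the two sides close in energy, and that both bonds should therefore be extended to a like degree. Its guess was a central transition state.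

Now to the structures with their labels, `[N-:9]=[N+:3]=[N-:8].C[CH:5](C)[Br:1]>>C[CH:5](C)[N:9]=[N+:3]=[N-:8].[Br-:1]`. N9-C5 forms and C5-Br1 breaks, and these are the only bonds that the drawing makes or undoes. To fix the names, partner A is `[N-:9]=[N+:3]=[N-:8]`, which bears N3, N8 and N9, and partner B is `C[CH:5](C)[Br:1]`, which bears Br1 and C5.

The bond to the leaving group comes up for inspection at the start. The optimised geometries have C5-Br1 measuring 2.03 Å at the reactant end of the path, and the saddle point has C5-Br1 measuring 2.70 Å at the transition state. On this distance, the forecast of 2.42 Å for C5-Br1 was 0.28 Å too short. The incoming nitrogen is next. The saddle point shows N9-C5 measuring 2.44 Å, whereas the finished azide has N9-C5 measuring 1.50 Å at the product end of the path. The blind forecast of 2.10 Å for N9-C5 at the transition state was 0.34 Å too short. The line of attack can be read from an angle N9-C5-Br1 of 150° at the transition state.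

How far has each bond come by then? A word on the bookkeeping: the charges are IAO charges and the bond orders are of Wiberg's kind, in the IAO basis, at B3LYP-D3(BJ)/ma-def2-SVP (with p functions on hydrogen). By that count the calculation finds a bond order of 0.19 for N9-C5 at the transition state and a bond order of 0.34 for C5-Br1. In terms of progress, N9-C5 has made 20% of its change in bond order, and C5-Br1 has made 63% of its change in bond order. Along the whole route, along the path N9-C5 lags behind C5-Br1, and along the path the bonds change in one stage. The charges tell where the electrons are going. Bromine carries -0.20 e on Br1 at the reactant end of the path and -0.73 e on Br1 at the transition state. The carbon between the two has -0.06 e on C5 at the reactant end of the path and 0.12 e on C5 at the transition state. Averaged over both bonds, the two forming and breaking bonds have made 42% of their change in bond order on average. Concerning where the saddle point sits on the path, the blind forecast that the transition state would be central holds: the transition state is central.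

That leaves the energies, and a convention is needed for them: unless something else is named, an energy here is a free energy (harmonic, 1 M) at ωB97M-V/def2-TZVP on geometries from B3LYP-D3(BJ)/ma-def2-SVP (with p functions on hydrogen) in a conductor-like polarizable continuum model of acetonitrile, and a barrier is counted from the separated molecules; the geometries were optimised in that medium too. What does it cost to bend each partner into its shape at the saddle point? Here the electronic distortion energy of partner A at B3LYP-D3(BJ)/ma-def2-SVP (with p functions on hydrogen) in a conductor-like polarizable continuum model of acetonitrile, 0.2 kcal/mol, is smaller than that of partner B, 19.3 kcal/mol. The full split is this: the 0.2 kcal/mol of electronic energy to distort partner A, the 19.3 kcal/mol of electronic energy to distort partner B and the electronic interaction energy of -8.9 kcal/mol between them add up to the barrier of 10.6 kcal/mol in electronic energy above the separated molecules at B3LYP-D3(BJ)/ma-def2-SVP (with p functions on hydrogen) in a conductor-like polarizable continuum model of acetonitrile. Across the whole reaction the calculation gives a -19.1 kcal/mol reaction energy in free energy (harmonic, 1 M) between the separate, relaxed molecules of the two sides at ωB97M-V/def2-TZVP//B3LYP-D3(BJ)/ma-def2-SVP (with p functions on hydrogen) in a conductor-like polarizable continuum model of acetonitrile. At this level, the reaction runs further downhill than the forecaster's guess that the two sides would be close in energy. The climb itself comes out as a 20.0 kcal/mol barrier in free energy (harmonic, 1 M) above the separated molecules at ωB97M-V/def2-TZVP//B3LYP-D3(BJ)/ma-def2-SVP (with p functions on hydrogen) in a conductor-like polarizable continuum model of acetonitrile. For that height, the blind forecast of 22.0 kcal/mol for the barrier in free energy (harmonic, 1 M) above the separated molecules at ωB97M-V/def2-TZVP//B3LYP-D3(BJ)/ma-def2-SVP (with p functions on hydrogen) in a conductor-like polarizable continuum model of acetonitrile was 2.0 kcal/mol too high, which counts as a hit.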